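In `C[Si](C)(C)O[C@@H:8]1[CH:6]=[CH:5][C:3]1=O>>C[Si](C)(C)O/[CH:8]=[CH:6]/[CH:5]=[C:3]=O`, C8 of the reactant carries a trimethylsilyloxy group and a hydrogen, C3 carries the carbonyl oxygen, and C5 and C6, each with one hydrogen, complete the four-membered ring through their double bond. C3-C8 is the ring bond that breaks, and the ring becomes an open chain with the trimethylsilyloxy group on C8 at one end and the carbonyl oxygen on C3 at the other. As drawn, C5-C6 drops to a single bond, while C3-C5 and C6-C8 each rise to a double bond. As drawn, from left to right, this step is an electrocyclic ring opening of a cyclobutenone to a vinylketene. How high is the saddle point between the two minima? And does that height stay one number, or does it change with the kind of energy, with the level of theory and with the medium? Read every energy as electronic energy at ωB97M-V/def2-TZVP on geometries from B3LYP-D3(BJ)/def2-SVP in the gas phase unless the sentence names something else, and every barrier as measured from the reactant at its lowest located minimum. On that footing the calculation gives a barrier of 25.1 kcal/mol in electronic energy above the reactant at its lowest located minimum at ωB97M-V/def2-TZVP//B3LYP-D3(BJ)/def2-SVP in the gas phase.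

The bare electronic energy is the starting point for the further kinds of energy. Zero-point energy is the vibrational energy that a molecule retains even in its lowest vibrational state. With that term included, the step has a barrier of 23.3 kcal/mol in electronic energy with zero-point energy above the reactant at its lowest located minimum at ωB97M-V/def2-TZVP//B3LYP-D3(BJ)/def2-SVP in the gas phase. Passing to enthalpy gives a barrier of 23.4 kcal/mol in enthalpy above the reactant at its lowest located minimum at ωB97M-V/def2-TZVP//B3LYP-D3(BJ)/def2-SVP in the gas phase. Free energy comes next, with a barrier of 23.0 kcal/mol in free energy (harmonic, 1 atm) above the reactant at its lowest located minimum at ωB97M-V/def2-TZVP//B3LYP-D3(BJ)/def2-SVP in the gas phase. The treatment of the low modes enters in a barrier of 23.2 kcal/mol in free energy (low modes after Grimme, 1 atm) above the reactant at its lowest located minimum at ωB97M-V/def2-TZVP//B3LYP-D3(BJ)/def2-SVP in the gas phase. Changing the standard state gives a barrier of 23.0 kcal/mol in free energy (harmonic, 1 M) above the reactant at its lowest located minimum at ωB97M-V/def2-TZVP//B3LYP-D3(BJ)/def2-SVP in the gas phase and a barrier of 23.2 kcal/mol in free energy (low modes after Grimme, 1 M) above the reactant at its lowest located minimum at ωB97M-V/def2-TZVP//B3LYP-D3(BJ)/def2-SVP in the gas phase.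

What does the choice of level do to the figure? Keeping the structures of the saddle point and of the minima on both sides as B3LYP-D3(BJ)/def2-SVP gave them, the barrier in electronic energy above the reactant at its lowest located minimum in the gas phase is 21.5 kcal/mol at B3LYP-D3(BJ)/def2-SVP, 20.1 kcal/mol at B3LYP-D3(BJ)/def2-TZVP, 22.5 kcal/mol at PBE0-D3(BJ)/def2-TZVP, 25.0 kcal/mol at ωB97X-D/6-311+G(d,p) and 25.1 kcal/mol at ωB97M-V/def2-TZVP. Two of these values can also be read as shifts. With B3LYP-D3(BJ)/def2-SVP as the reference, B3LYP-D3(BJ)/def2-TZVP//B3LYP-D3(BJ)/def2-SVP gives a barrier, counted from the reactant at its lowest located minimum, that is 1.4 kcal/mol lower, in electronic energy in the gas phase. Likewise, with B3LYP-D3(BJ)/def2-SVP as the reference, ωB97X-D/6-311+G(d,p)//B3LYP-D3(BJ)/def2-SVP gives a barrier, counted from the reactant at its lowest located minimum, that is 3.5 kcal/mol higher, in electronic energy in the gas phase.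

The medium comes last, in four continuum settings. The barrier, counted from the reactant at its lowest located minimum, moves by 0.2 kcal/mol, which counts as about the same, on the way from the gas phase into a conductor-like polarizable continuum model of acetonitrile, at B3LYP-D3(BJ)/def2-SVP, in electronic energy, and the barrier, counted from the reactant at its lowest located minimum, moves by 0.6 kcal/mol, which counts as about the same, on the way from the gas phase into the SMD (solvation model based on density) continuum model of acetonitrile, at B3LYP-D3(BJ)/def2-SVP, in electronic energy. In the same way, the barrier, counted from the reactant at its lowest located minimum, moves by 0.1 kcal/mol, which counts as about the same, on the way from the gas phase into a conductor-like polarizable continuum model of toluene, at B3LYP-D3(BJ)/def2-SVP, in electronic energy, and the barrier, counted from the reactant at its lowest located minimum, moves by 0.6 kcal/mol, which counts as about the same, on the way from the gas phase into the SMD (solvation model based on density) continuum model of toluene, at B3LYP-D3(BJ)/def2-SVP, in electronic energy.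

The path ends with a reaction energy in electronic energy between the minima at the two ends of the path at ωB97M-V/def2-TZVP//B3LYP-D3(BJ)/def2-SVP in the gas phase that comes to -3.8 kcal/mol. The geometry's own level shows a reaction energy in electronic energy between the minima at the two ends of the path at B3LYP-D3(BJ)/def2-SVP in the gas phase that comes to -6.8 kcal/mol.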